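The bonds to break in `C[N:3]1[C:7](=[O:5])[C:1](=O)[C:9](Cl)=[C:4]1c1ccc(F)cc1>>C/[N:3]=[C:4](\c1ccc(F)cc1)[C:9](Cl)=[C:1]=O.[C-:7]#[O+:5]` are N3-C7 and C7-C1, and no bond between atoms that were apart has to be made. Cutting both takes C7 out of the ring with O5 attached, as carbon monoxide, and C7-O5 rises to a triple bond in that molecule. The starting material is a five-membered ring of one nitrogen and four carbons, a cyclic amide with a ketone right next to the amide carbonyl. N3 is the amide nitrogen; it carries a methyl group and is joined to C4 as well as C7. C1 is the ketone carbon, and its oxygen carries no label. C1 is bonded on to C9, which carries a chlorine atom and is drawn double-bonded to C4. C4 carries a phenyl ring with fluorine at the para position. What is left behind is an open chain. N3-C4 rises to a double bond, and N3 and C4 now form an imine. C9-C4 drops to a single bond. C1-C9 rises to a double bond, and C1 is now the middle carbon of a ketene, doubly bonded to both C9 and its oxygen.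

The numbers of 37 reactions of our own computing, each, as drawn, a loss of carbon monoxide from a pyrrole-2,3-dione to an imidoylketene, stand together on a card (a summary in numbers, counted over reactions of one class) of this reaction's class; they all start from a 1-methylpyrrole-2,3-dione with an aryl or hetaryl group at position 5 and hydrogen, a methyl group or chlorine at position 4. Energies are electronic energies at ωB97M-V/def2-TZVP//B3LYP-D3(BJ)/def2-SVP in the gas phase; a barrier counts from the minimum at the reactant end of the path. The card's barriers have a median of 47.3 kcal/mol; eight of ten lie between 43.7 kcal/mol and 47.9 kcal/mol. For a member left out, the estimate by the others' median lies 0.9 kcal/mol from its calculated barrier on the mean; it comes within two kcal/mol for 86% of the members. For this reaction, left out of the count, the card says 47.3 kcal/mol. For this reaction the calculation gives a barrier of 47.5 kcal/mol. Among the card's barriers this one lies inside the span that holds eight of ten. The estimate missed by 0.2 kcal/mol, too low; that is smaller than the card's mean error of 0.9 kcal/mol. At the saddle point, in eight of ten of the card's reactions N3-C7 measures between 2.08 Å and 2.16 Å; the card's estimate is 2.11 Å, the calculated length 2.16 Å; in eight of ten of the card's reactions C7-C1 measures between 2.27 Å and 2.31 Å; the card's estimate is 2.29 Å, the calculated length 2.31 Å.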